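What the forecaster could see was the structures and the bonds that change; what it could not see was any number of the calculation. The reaction as drawn is `FC(F)[CH2:5][OH:9].C/[N:7]=[CH:8]/C1CC1>>FC(F)[CH:5]=[O:9].C[NH:7][CH2:8]C1CC1`. The step drawn here, read from left to right, is an uncatalysed transfer of two hydrogens from an alcohol to an imine. Partner A is `[OH:9][CH2:5]C(F)F`, which bears H9, H5, C5 and O9, and partner B is `C/[N:7]=[CH:8]/C1CC1`, which bears N7 and C8. In the drawing, H5-C5 and O9-H9 break while H5-C8 and H9-N7 form, C5-O9 rises to a double bond and C8-N7 drops to a single bond. C5 carries the difluoromethyl group, C8 carries the cyclopropyl group, and N7 carries a methyl group.

The forecaster reasoned that the two hydrogen motions would have to be coupled in one step. It argued that a hydride moving between two carbon atoms should be costly. The forecaster thought that the developing charge separation would find no solvent to help it. The difluoromethyl group was expected to make C5 a reluctant hydride donor. The forecaster judged that the methyl and cyclopropyl groups would make C8 a little less electrophilic. It reasoned that N7 would be a decent proton acceptor. The forecaster concluded that the unhelpful features would outweigh that one and raise the barrier. It expected the step to be slightly uphill. The forecaster reasoned that this would place H5 a touch closer to C8 than to C5. It expected a central transition state all the same.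

The opening question is what it costs to reach the saddle point. Here the level is ωB97M-V/def2-TZVP//B3LYP-D3(BJ)/def2-SVP in the gas phase, energies are told in electronic energy and a barrier is measured from the complex of the two partners, save where something else is named. The optimised saddle structure has a single imaginary frequency of 715i cm-1. Bringing the partners into shape takes energy, and the electronic distortion energy of partner A at B3LYP-D3(BJ)/def2-SVP in the gas phase, 87.1 kcal/mol, is larger than that of partner B, 11.4 kcal/mol. Against this stands an electronic interaction energy of -81.8 kcal/mol between the two distorted partners at the transition state at B3LYP-D3(BJ)/def2-SVP in the gas phase. The 87.1 kcal/mol of electronic energy to distort partner A, the 11.4 kcal/mol of electronic energy to distort partner B and the electronic interaction energy of -81.8 kcal/mol between them add up to the barrier of 16.7 kcal/mol in electronic energy above the separated molecules at B3LYP-D3(BJ)/def2-SVP in the gas phase. Counting at the home level, the calculation arrives at a barrier that comes to 38.0 kcal/mol above the complex of the two partners, in electronic energy at ωB97M-V/def2-TZVP//B3LYP-D3(BJ)/def2-SVP in the gas phase. The blind forecast of 38.0 kcal/mol for the barrier in electronic energy above the complex of the two partners at ωB97M-V/def2-TZVP//B3LYP-D3(BJ)/def2-SVP in the gas phase came out exactly right, which counts as a hit. The balance of the whole step is a reaction energy of 13.5 kcal/mol between the minima at the two ends of the path, in electronic energy at ωB97M-V/def2-TZVP//B3LYP-D3(BJ)/def2-SVP in the gas phase.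

The next question is where H5 stands between its two carbon atoms. For the new bond to C8, the path runs to H5-C8 at 1.12 Å at the product end of the path, and the saddle structure has H5-C8 at 1.51 Å at the transition state. The forecast of 1.36 Å for H5-C8 came out 0.15 Å too short. The bond to C5 starts out as H5-C5 at 1.11 Å at the reactant end of the path, and the saddle structure has H5-C5 at 1.28 Å at the transition state. The forecast of 1.38 Å for H5-C5 came out 0.10 Å too long, which counts as a hit. The guess that H5 would stand a touch closer to C8 did not hold, however: at the saddle point it is closer to C5.

Then comes the second hydrogen, which begins on the oxygen atom of partner A with O9-H9 at 0.99 Å at the reactant end of the path. At the saddle point the structure has O9-H9 at 1.54 Å at the transition state and H9-N7 at 1.08 Å.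

What remains is how far each of the four bonds has travelled, and how much charge has moved between the partners. Charges are IAO charges and bond orders are Wiberg bond orders in the IAO basis, at B3LYP-D3(BJ)/def2-SVP. On the charge, partner B has given up 0.10 e of charge at the transition state, and partner A has taken up 0.10 e of charge at the transition state. For the two bonds of H5, H5-C8 has covered 37% of the way to its product bond order at the transition state, and H5-C5 has covered 40% of the way to its product bond order. For the two bonds of H9, H9-N7 has covered 75% of the way to its product bond order, and O9-H9 has covered 77% of the way to its product bond order. Over the whole set, the four forming and breaking bonds have made 57% of their change in bond order on average, and the calculation reports a synchronicity of 0.78 at the transition state. The blind forecast that the transition state would be central holds: this is a central transition state.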